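`[CH2:7]=[NH+:1][CH2-:2].CC(C)(C)[CH:6]=[CH2:8]>>CC(C)(C)[C@H:6]1[CH2:2][NH:1][CH2:7][CH2:8]1`

`[CH2:7]=[NH+:1][CH2-:2].COC[CH:6]=[CH2:8]>>COC[C@H:6]1[CH2:2][NH:1][CH2:7][CH2:8]1`

The pair shown is made of two reactions of a single class: from left to right as drawn, a 1,3-dipolar cycloaddition of an azomethine ylide to an alkene each time.

Both reactions have the same azomethine ylide on the left-hand side: the chain C7, N1, C2, with a formal plus charge on N1 and a formal minus charge on C2. Beside it stands an alkene with C6 double-bonded to C8. On the right-hand side of each reaction is one neutral molecule, with a saturated ring of five atoms: C2, N1, C7, C8, C6. C7-C8 and C2-C6 are new bonds. C7-N1 drops to a single bond, and C8-C6 drops to a single bond. The formal charges are gone as well. The one group that is changed sits on C6, an atom whose bonds change: on the alkene carbon on the left-hand side, and on the ring carbon next to C2 and C8 on the right-hand side. In the tert-butyl member, the atom joined to C6 is a carbon bearing three methyl groups. In the methoxymethyl member, it is a methylene carbon bearing a methoxy oxygen.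

Neither the level nor the medium changes: each number is a reaction energy at B3LYP-D3(BJ)/def2-SVP in the gas phase; a reaction energy is, for both members, the difference between the separate, relaxed molecules of the two sides, left-hand side subtracted from right-hand side; the structures of reactants and products were optimised once, at B3LYP-D3(BJ)/def2-SVP, and their harmonic frequencies come from that level too; lower means further towards the negative; at 1.0 kcal/mol or less apart, two reaction energies are too close to call; free energy is meant at 298.15 K, with each molecule as an ideal gas at 1 atm; two molecules end as one in both reactions: translation and rotation are given up for vibration, a loss of entropy that the free energy counts and the electronic energy does not.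

The tert-butyl member's reaction energy in electronic energy amounts to -65.5 kcal/mol, the methoxymethyl member's to -67.2 kcal/mol; the methoxymethyl member's reaction energy is the lower of the two, by 1.7 kcal/mol.

The tert-butyl member has a reaction energy of -46.5 kcal/mol in free energy, the methoxymethyl member one of -48.5 kcal/mol; the difference comes to 2.0 kcal/mol, and the lower value belongs to the methoxymethyl member.

The methoxymethyl member's reaction energy less the tert-butyl member's equals the energy of an exchange on paper, in which the methoxymethyl member's reaction runs forwards and the tert-butyl member's backwards.

As the kind of energy changes, the tert-butyl member's reaction energy shifts by +19.0 kcal/mol, the methoxymethyl member's by +18.7 kcal/mol; with its sign, the difference is -1.7 kcal/mol before and -2.0 kcal/mol after the change, 0.3 kcal/mol apart.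

In this class, where 381 pairs of 354 reactions are counted, 0.5 kcal/mol is the median size of a difference's change, 18.6 kcal/mol that of a reaction energy's shift; in eight pairs out of ten the change is 1.0 kcal/mol or less; a lower member is named in electronic energy in 298 pairs; in free energy that member stays lower in 278, gives way in none, and the call is too close in 20; this pair was itself counted.

If the pair is a new one of this class, take the difference in free energy to be its value in electronic energy: within 1.0 kcal/mol of that value eight times out of ten; of the 298 ranked pairs the ranking survives in 278; one reaction energy alone shifts by 18.6 kcal/mol in the median, at least double the 0.5 kcal/mol of a difference; the 1.0 kcal/mol reflects how the differences scatter, not how accurate the harmonic treatment is.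

In this pair the difference changes by 0.3 kcal/mol, within the rule's 1.0 kcal/mol; the ranking is the same both times: the methoxymethyl member lies lower in electronic energy and in free energy.

How often such an estimate holds was counted on some computed cases of the class; for further cases it may hold less often.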